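Student: When these two molecules react, which one hands electrons to the other, and how high is the climb?

Tutor: Begin with the frontier orbitals of the two molecules in `N#C[C:9]1=[CH:6]C[CH:1]=[CH:8]1.c1coc([CH:2]=[S:7])n1>>N#C[C:9]1=[CH:8][C@@H:1]2C[C@H:6]1[S:7][C@@H:2]2c1ncco1`, where partner A is `N#C[C:9]1=[CH:6]C[CH:1]=[CH:8]1`, which bears C1, C6, C8 and C9, and partner B is `[S:7]=[CH:2]c1ncco1`, which bears C2 and S7. On one side stand the HOMO of partner A at -6.8 eV at B3LYP-D3(BJ)/def2-SVP and the LUMO of partner A at -1.7 eV at B3LYP-D3(BJ)/def2-SVP. On the other stand the HOMO of partner B at -6.2 eV at B3LYP-D3(BJ)/def2-SVP and the LUMO of partner B at -3.0 eV at B3LYP-D3(BJ)/def2-SVP. Pair each filled orbital with the empty one across: which pairing is the closer? The gap from the HOMO of partner A to the LUMO of partner B at B3LYP-D3(BJ)/def2-SVP, 3.8 eV, is smaller than the gap from the HOMO of partner B to the LUMO of partner A at B3LYP-D3(BJ)/def2-SVP, 4.5 eV.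

The step drawn here, read from left to right, is a hetero-Diels-Alder reaction of a diene with a thiocarbonyl compound.

Now read the structures. Partner A is a five-membered ring with the double bonds C1-C8 and C9-C6, and the cyano group is bonded to C9. Partner B carries an oxazole ring on C2, the carbon of the C2-S7 double bond. Two bonds form, C1-C2 and C6-S7. C8-C9 rises to a double bond, while C1-C8, C9-C6 and C2-S7 each drop to a single bond. Which of the two new bonds has come further at the transition state, and how much charge has crossed between the partners?

By bond order is meant the Wiberg bond order in the IAO basis, by charge the IAO charge, at B3LYP-D3(BJ)/def2-SVP. The reacting atoms form a ring of six atoms, endo in shape. The optimised structure has 2.40 Å for C1-C2 and 2.32 Å for C6-S7 at the transition state. Those bonds end with C1-C2 measuring 1.58 Å at the product end of the path and C6-S7 measuring 1.88 Å. The bond order of C1-C2 at the transition state, 0.27, is smaller than that of C6-S7, 0.44. C1-C2 stands at 28% of its change in bond order at the transition state, while C6-S7 stands at 46% of its change in bond order. C6-S7 is further along than C1-C2 at the transition state, with a synchronicity of 0.75 at the transition state. The two forming bonds have made 37% of their change in bond order on average at the transition state, and this is an early transition state. The path runs in one stage.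

And the electrons you asked about? Partner A has given up 0.13 e of charge at the transition state, and partner B has taken up 0.13 e of charge at the transition state.

That leaves the climb. Energies are given in free energy (harmonic, 1 M) at ωB97X-D/def2-TZVP//B3LYP-D3(BJ)/def2-SVP in the gas phase and a barrier is counted from the separated molecules, unless something else is named. The calculation puts the step at a barrier of 18.7 kcal/mol above the separated molecules, in free energy (harmonic, 1 M) at ωB97X-D/def2-TZVP//B3LYP-D3(BJ)/def2-SVP in the gas phase. Where does the step end? It closes with a reaction energy that comes to -13.2 kcal/mol between the separate, relaxed molecules of the two sides, in free energy (harmonic, 1 M) at ωB97X-D/def2-TZVP//B3LYP-D3(BJ)/def2-SVP in the gas phase.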